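How does an aldehyde hydrogen get from its carbonyl carbon to an imine carbon while a lactam ring closes, and what does that cost? Let us put the reaction on the board: `[H]/[N:3]=[CH:8]/CC[CH:1]=O>>O=[C:1]1CC[CH2:8][NH:3]1`.

We read the reactant, `[H]/[N:3]=[CH:8]/CC[CH:1]=O`, as a chain. At one terminus sits the aldehyde carbon C1, carrying its oxygen and H1. At the other sits the imine, with N3 doubly bonded to C8 and carrying one hydrogen of its own. Two methylene groups link C8 to C1. In the product, `O=[C:1]1CC[CH2:8][NH:3]1`, we find a ring of five atoms: C1 keeps its carbonyl oxygen, N3 keeps its hydrogen, and C8 has become a methylene carbon.

Now the bookkeeping. C1-H1 breaks. C8-H1 forms. C1-N3 forms, and this is the bond that makes the ring. C8-N3 drops to a single bond. The four reacting atoms, C1, H1, C8 and N3, make up a ring of four atoms at the transition state, so the hydrogen sits between two carbons that are both held by the same nitrogen.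

What do we want to know about that small ring? Where is H1 between its two carbons? How close has N3 come to C1? And how far has each bond changed?

We begin with distances. In the reactant the calculation gives C1-H1 at 1.11 Å in the reactant as the data set optimised it. For the saddle point it gives 1.34 Å for C1-H1 and 1.60 Å for C8-H1 and 1.74 Å for C1-N3 at the transition state. On the position of the hydrogen between its two carbons: C8-H1 at the transition state, 1.60 Å, is longer than C1-H1, 1.34 Å. For the ring-closing bond we set beside this the product value, C1-N3 at 1.36 Å in the product as the data set optimised it.

Distances are one measure; for the bonding itself we need a convention: the bond orders are of Wiberg's kind, in the IAO basis and the charges are IAO charges, at B3LYP-D3(BJ)/def2-SVP on the data set's geometries. On the two bonds at C1: C1-H1 stands at 42% of its change in bond order at the transition state, and C1-N3 stands at 47% of its change in bond order. Comparing them, at the transition state, C1-N3 and C1-H1 are about equally far along. For the new bond to hydrogen, C8-H1 stands at 28% of its change in bond order at the transition state. The imine bond, for its part, shows up as C8-N3 with a bond order of 1.33. Which side does the whole picture look like? On average the three forming and breaking bonds stand at 39% of their change in bond order, and the saddle point is early.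

Does H1 carry charge while it sits between the carbons? The calculation gives 0.08 e on H1 in the reactant as the data set optimised it and -0.01 e on H1 at the transition state.

Now we can ask about energy, and we fix the terms: energies are given in electronic energy with zero-point energy at ωB97X-D3/def2-TZVP in the gas phase, unless something else is named, and a barrier is counted from the reactant as the data set optimised it. Bond orders, charges and any energy named at B3LYP-D3(BJ)/def2-SVP are ours, on the geometries of the data set of Grambow, Pattanaik and Green; the energies at ωB97X-D3/def2-TZVP are that set's own; it checked that the motion of the imaginary mode fits the bonds that change, and it reports no path followed down from the saddle point. The data set lists this step in the opposite direction: the side told here as the reactant is the one that it lists as the product, and the barrier told here is counted from the data set's own energies of the saddle point and of that side. How high is the four-membered arrangement? The calculation gives a barrier of 61.3 kcal/mol in electronic energy with zero-point energy at ωB97X-D3/def2-TZVP in the gas phase (above the reactant as the data set optimised it). How do the open chain and the lactam compare? The calculation gives a -31.5 kcal/mol reaction energy in electronic energy with zero-point energy at ωB97X-D3/def2-TZVP in the gas phase (between the two sides as the data set optimised them). And for the way back, opening the ring again, we have a reverse barrier in electronic energy with zero-point energy at ωB97X-D3/def2-TZVP in the gas phase (above the product as the data set optimised it) that comes to 92.8 kcal/mol.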